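The bromo member: `O=c1o[cH:3][c:8](C(F)(F)F)[cH:1][cH:4]1.C[C:7]#[C:9]Br>>C[C:7]1=[C:9](Br)[C@@H:4]2C(=O)O[C@H:3]1[C:8](C(F)(F)F)=[CH:1]2`

The trifluoromethyl member: `O=c1o[cH:3][c:8](C(F)(F)F)[cH:1][cH:4]1.C[C:7]#[C:9]C(F)(F)F>>C[C:7]1=[C:9](C(F)(F)F)[C@@H:4]2C(=O)O[C@H:3]1[C:8](C(F)(F)F)=[CH:1]2`

As drawn, from left to right, either reaction is a Diels-Alder reaction of a 2-pyrone with an alkyne.

One group separates the two structures: C9 of the alkyne carries a bromine atom in the bromo member and a trifluoromethyl group in the trifluoromethyl member. The partner they share is a pyrone, a six-membered lactone ring. Its ring carbons besides the carbonyl carbon are C3, C8, C1 and C4. C3 is bonded to the ring oxygen, C4 to the carbonyl carbon, and C8 bears a trifluoromethyl group of its own, present in both members. The alkyne has C7 and C9 as its triple-bonded carbons, with a methyl group on C7. In both reactions two bonds form, C4-C9 and C3-C7, and the drawing shows none breaking. C9-C7 drops to a double bond. C8-C3 and C4-C1 each drop to a single bond, and C1-C8 rises to a double bond. The varied group sits on C9, an atom that gains a bond, and stays there in the product. Each product is a bridged bicyclic lactone with C3 and C4 as bridgeheads. The bridges between them are the ester carbonyl carbon with the oxygen, C1 and C8 with their double bond, and C9 and C7 with theirs.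

The kind of energy and the level stay the same throughout: electronic energy, at B3LYP-D3(BJ)/def2-SVP; at 1.0 kcal/mol or less a gap counts as too close to call; the two barriers have one kind of zero: the separated molecules; both media are asked on one set of geometries, optimised in the gas phase.

In the gas phase the barrier is 18.9 kcal/mol for the bromo member and 16.7 kcal/mol for the trifluoromethyl member; the trifluoromethyl member's is the lower by 2.2 kcal/mol.

The bromo member's barrier stands at 19.4 kcal/mol and the trifluoromethyl member's at 17.2 kcal/mol in a conductor-like polarizable continuum model of toluene; the gap is 2.2 kcal/mol, and the lower barrier is the trifluoromethyl member's.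

Between the gas phase and the conductor-like model of toluene the two barriers move by +0.5 kcal/mol (the bromo member) and +0.5 kcal/mol (the trifluoromethyl member); the gap, the trifluoromethyl member's barrier less the bromo member's, stays at -2.2 kcal/mol: no move, to the tenth.

For the 533 pairs counted in this class, which 315 reactions make up, the median size of a barrier's move is 0.7 kcal/mol, that of a gap's move 0.2 kcal/mol; 0.5 kcal/mol or less holds for eight of ten gaps; among the 344 pairs with a called gap in the gas phase the order is the same in the conductor-like model of toluene for 320, the other way round for none and too close to call for 24; this pair is among those counted.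

With a further pair of the class in view, carry the gap over from the gas phase to the conductor-like model of toluene unchanged and allow 0.5 kcal/mol, which covers eight cases of ten; a barrier by itself moves by 0.7 kcal/mol in the median, at least twice as far as a gap (0.2 kcal/mol); none of these numbers says how accurate the continuum model is.

This pair's gap moves by 0.0 kcal/mol, within the 0.5 kcal/mol that eight of ten keep; the pair's order holds: the trifluoromethyl member has the lower barrier in the gas phase and in the conductor-like model of toluene.

How often such an estimate holds was counted on some computed cases of the class; for further cases it may hold less often.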